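How far can the median barrier of a class stand in for the barrier of one of its members? Here is a case to try that question on, starting from the drawings.

The reactant is `C[C:7](C[N:9](N)[C:2](N)=O)=[O:6]`, an open chain. A ketone carbon, C7, carries a methyl group and a methylene group, and the methylene leads to N9. N9 also bears an amino group and the urea carbon C2. The product is `C[C@:7]1([O:6][C:2](N)=O)C[N:9]1N`. In it C7, the methylene carbon and N9 make a three-membered ring, and the oxygen O6 now carries C2 as a carbamate. Reading one drawing against the other, N9-C7 forms and C2-O6 forms, while N9-C2 breaks. C7-O6 drops to a single bond. The carbamoyl group moves from nitrogen to oxygen while the nitrogen takes hold of the former ketone carbon, and the reacting atoms N9, C7, O6 and C2 form a ring of four atoms at the transition state.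

What makes this reaction one of a class, and over which reactions is the class counted? The members of the class share this much: N9-C7 and C2-O6 form, N9-C2 breaks, and C7-O6 changes its bond order, from one reactant molecule, in the RGD1 data set, computed anew at B3LYP-D3(BJ)/def2-SVP. Nothing else is shared by rule. The numbers of the class are counted over the 33 reactions of this class from the RGD1 data set that we have computed anew, each with a path of our own that joins its two ends.

Before any energy, the convention: unless something else is named, an energy here is an electronic energy at ωB97M-V/def2-TZVP on geometries from B3LYP-D3(BJ)/def2-SVP in the gas phase, and a barrier is counted from the minimum at the reactant end of the path. How close does such a card come when it is turned on its own members? The test yields a mean absolute error of 6.2 kcal/mol for the card's own estimate of the barrier in electronic energy (the median of the other members), each member left out in turn. The anchor itself is a median barrier of the class of 67.8 kcal/mol in electronic energy above the minimum at the reactant end of the path.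

What does the card say for the present reaction? In the event, the class card's estimate of 68.2 kcal/mol for the barrier in electronic energy above the minimum at the reactant end of the path at ωB97M-V/def2-TZVP//B3LYP-D3(BJ)/def2-SVP in the gas phase, made without this reaction, came out 7.2 kcal/mol too high. The calculation on this reaction itself finds a barrier of 61.0 kcal/mol in electronic energy above the minimum at the reactant end of the path at ωB97M-V/def2-TZVP//B3LYP-D3(BJ)/def2-SVP in the gas phase. For the change from chain to ring it returns a reaction energy of 22.7 kcal/mol in electronic energy between the minima at the two ends of the path at ωB97M-V/def2-TZVP//B3LYP-D3(BJ)/def2-SVP in the gas phase.

Now the geometry of the saddle point. How long are the two new bonds across the class? For the bond to nitrogen the spread runs from a 10th-percentile N9-C7 length of 1.45 Å at the transition states of the class through a median N9-C7 length of 1.49 Å to a 90th-percentile N9-C7 length of 1.60 Å. The bond to oxygen has a median C2-O6 length of 1.81 Å and a 90th-percentile C2-O6 length of 1.90 Å.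

And for this reaction, bond by bond? For the ring-closing bond, the class card's estimate of 1.49 Å for N9-C7 at the transition state, made without this reaction, came out 0.03 Å too short. For the bond to oxygen, the class card's estimate of 1.82 Å for C2-O6 at the transition state, made without this reaction, came out 0.01 Å too long. For the bond that is given up, the class card's estimate of 1.73 Å for N9-C2 at the transition state, made without this reaction, came out 0.08 Å too long. The optimised saddle point has 1.52 Å for N9-C7 and 1.81 Å for C2-O6 and 1.65 Å for N9-C2 at the transition state.

Lengths alone do not tell how far a bond has changed, and for that a scale is needed: by bond order is meant the Wiberg bond order in the IAO basis, at B3LYP-D3(BJ)/def2-SVP. Which of the three bonds has come furthest? On this scale, at the transition state, N9-C7 is further along than C2-O6, and at the transition state, N9-C7 is further along than N9-C2. For the remaining pair, at the transition state, C2-O6 and N9-C2 are about equally far along. Where on the path does the top lie? Here the saddle point is central.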